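Cyclopropyl member: `C[C:8]#[N+:6][CH2-:9].C[C:1](C1CC1)=[CH2:4]>>C[C:8]1=[N:6][CH2:9][CH2:4][C@:1]1(C)C1CC1`. Methylthio member: `C[C:8]#[N+:6][CH2-:9].CS[C:1](C)=[CH2:4]>>CS[C@:1]1(C)[C:8](C)=[N:6][CH2:9][CH2:4]1`. Taken from left to right as drawn, each of the two reactions is a 1,3-dipolar cycloaddition of a nitrile ylide to an alkene.

Both members have the same nitrile ylide on the left-hand side: C8 carries a methyl group and is triple-bonded to N6, which bears a positive charge, and N6 is joined to the methylene carbon C9, which bears a negative charge. The second molecule on the left-hand side is an alkene with the double bond C1-C4, in which C4 is a terminal methylene carbon and C1 carries a methyl group. The right-hand side of each reaction is a single neutral molecule with a five-membered ring. That ring runs through C1, C4, C9, N6 and C8. Two bonds form, C8-C1 and C9-C4. C1-C4 drops to a single bond, the triple bond at N6 is now a double bond to C8, and the two formal charges are gone. The one changed group is a cyclopropyl ring, joined to C1 through a ring carbon, in the cyclopropyl member, and a methylthio group, joined to C1 through sulfur, in the methylthio member. On both sides this group stands directly on C1, an atom whose bonds change: on the left-hand side at one end of the alkene, on the right-hand side on the ring atom bonded to both C8 and C4.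

One definition serves both members: right-hand side less left-hand side, taken between the separate, relaxed molecules of the two sides; the same structures, optimised at B3LYP-D3(BJ)/def2-SVP, are used for both kinds of energy, and the harmonic frequencies come from that level; only the kind of energy changes; level and medium stay B3LYP-D3(BJ)/def2-SVP and the gas phase; reaction energies are ranked with their signs, the more negative being the lower, and not ranked at 1.0 kcal/mol or less apart; free energy is meant at 298.15 K, with each molecule as an ideal gas at 1 atm; both reactions join two molecules into one; the entropy lost with the free motion of two molecules enters only the free energy, with a plus sign. In electronic energy the cyclopropyl member shows a reaction energy of -69.1 kcal/mol, the methylthio member one of -72.7 kcal/mol; the difference comes to 3.6 kcal/mol, and the lower value belongs to the methylthio member. The cyclopropyl member's reaction energy in free energy amounts to -48.9 kcal/mol, the methylthio member's to -52.4 kcal/mol; the two differ by 3.5 kcal/mol, with the methylthio member the lower. On paper, the methylthio member's reaction forwards and the cyclopropyl member's backwards add up to an exchange, whose energy is the methylthio member's reaction energy less the cyclopropyl member's. As the kind of energy changes, the cyclopropyl member's reaction energy shifts by +20.2 kcal/mol, the methylthio member's by +20.3 kcal/mol; that takes the difference from -3.6 kcal/mol to -3.5 kcal/mol: a change of 0.1 kcal/mol. The count for this class covers 328 pairs built from 315 reactions: a pair's difference changes by a median of 0.5 kcal/mol, against 19.5 kcal/mol for a reaction energy alone, both as sizes; in eight pairs out of ten the change is 0.9 kcal/mol or less; for the 225 pairs that can be ranked in electronic energy, the ranking in free energy is the same in 198, reversed in none and too close to call in 27; this pair is one of the pairs counted for the class. Looking ahead to the next pair of this class, no correction is applied: the difference in electronic energy is taken over in free energy, and eight times out of ten that misses by 0.9 kcal/mol or less; the ranking is kept in 198 of 225 ranked pairs; one reaction energy alone shifts by 19.5 kcal/mol in the median, at least double the 0.5 kcal/mol of a difference; whether the harmonic treatment is right in itself, these counts do not say. This pair's own difference changes by 0.1 kcal/mol between the two settings, within the rule's 0.9 kcal/mol; the methylthio member stays the lower member, in electronic energy and in free energy.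

How often such an estimate holds was counted on some computed cases of the class; for further cases it may hold less often.

With the geometries unchanged, a better level, ωB97M-V/def2-TZVP, gives electronic reaction energies of -76.4 kcal/mol for the cyclopropyl member and -78.6 kcal/mol for the methylthio member.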